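`C[NH:9][O:4][CH:1](C)C`

C1-N9 and C1-O4 are the two bonds to be made and broken in `C[NH:9][O:4][CH:1](C)C>>C[N@@H+:9]([O-:4])[CH:1](C)C`. In this step a carbon-nitrogen bond forms and a carbon-oxygen bond breaks; the steps of its class, steps that start from one molecule, taken from two public data sets and computed anew, all share this pattern of bonds between the same elements. Of a structure only the changing bonds, and which of them have an atom in common, decide on membership; 10 non-hydrogen atoms is the largest member's size.

What is the reactant? It is an open-chain, uncharged molecule built on a nitrogen-oxygen single bond. N9 bears a methyl group and one hydrogen besides its bond to O4. O4 bears no hydrogen and is the link between N9 and C1. C1 is the central carbon of an isopropyl group: two methyl groups and one hydrogen stand on it, and its fourth bond goes to O4.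

Where does the change lie? It lies at C1 and its two partners, O4 and N9, which are bonded to each other. In the reactant C1 stands at the oxygen end of the nitrogen-oxygen bond; in the product it stands at the nitrogen end.

What is new in the product? The new bond is C1-N9. N9 now bears four bonds, to the methyl carbon, one hydrogen, O4 and C1, with a formal positive charge, and it is drawn with a defined configuration. O4 bears a single bond, to N9, and a formal negative charge. The two formal charges stand on adjacent atoms of a molecule that is neutral overall.

The two barriers told here count from the minimum at the reactant end of the path; in this class one molecule passes through the saddle point; all at B3LYP-D3(BJ)/def2-SVP, geometries and harmonic frequencies too, as an ideal gas at 298.15 K and 1 atm. To the electronic barrier are added the changes in zero-point energy and thermal enthalpy and the entropy term, which is minus the temperature times the change in entropy. In free energy the barrier of this step reads 74.1 kcal/mol, in electronic energy 75.8 kcal/mol: they differ by the correction, -1.7 kcal/mol. In the 111 steps counted for this class the median correction is -1.6 kcal/mol, four in five from -2.4 kcal/mol to -0.5 kcal/mol; this step's correction lies inside that range. With only the electronic barrier of a further step in hand: take off 1.6 kcal/mol, keep 1.1 kcal/mol as margin; at least four of five counted steps lay inside. Here: 74.2 kcal/mol with the median correction, 74.1 kcal/mol by the calculation: 0.1 kcal/mol apart, inside the margin.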